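Look at the labelled atoms and ask which bonds have to be made and which have to be broken: `CC[n:7]1[n:5][c:3](C2CC2)[o:9][c:4]1=O>>CC[N-:7][N+:5]#[C:3]C1CC1.O=[C:4]=[O:9]`. The step drawn here, read from left to right, is a loss of carbon dioxide from a 1,3,4-oxadiazol-2(3H)-one to a nitrile imine. Two bonds break, C3-O9 and N7-C4, and you will find no pair of atoms joined on the product side that stands unjoined on the reactant side. What is the reactant? It is `CC[n:7]1[n:5][c:3](C2CC2)[o:9][c:4]1=O`, a five-membered ring of N7, N5, C3, O9 and C4. C3 carries a cyclopropyl group, N7 carries an ethyl group, and C4 carries a carbonyl oxygen outside the ring. And the products? One is `O=[C:4]=[O:9]`, carbon dioxide, whose carbon is C4 and whose labelled oxygen is O9. The other is `CC[N-:7][N+:5]#[C:3]C1CC1`, the nitrile imine, an open chain with the cyclopropyl group on C3, then N5, then N7 with its ethyl group. What about formal charges? The reactant has none, while in the nitrile imine N5 bears a formal plus and N7 a formal minus. C3-N5, drawn as a double bond in the ring, rises to a triple bond. C4-O9, a single bond in the ring, rises to a double bond.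

Reaction energies are differences between the separate, relaxed molecules of the two sides; one set of geometries, optimised at B3LYP-D3(BJ)/def2-SVP, serves both levels; the energies are electronic, in the gas phase. From M06-2X/def2-TZVP to ωB97M-V/def2-TZVP this step's reaction energy goes from 51.9 kcal/mol to 53.6 kcal/mol: the reaction energy shifts by +1.7 kcal/mol. For this class (111 counted steps), shifts run from +1.6 kcal/mol to +3.8 kcal/mol in eight cases of ten, with a median of +2.5 kcal/mol; this step is among those counted and lies inside that span. For a further step of this class, the estimate of the reaction energy at ωB97M-V/def2-TZVP is the value at M06-2X/def2-TZVP plus 2.5 kcal/mol, with a margin of 1.3 kcal/mol, as far as that span reaches from the median; the margin is on the shift between the two levels alone, not on how accurate either level is; in this class the margin exceeds half of the median shift (1.3 kcal/mol against 2.5 kcal/mol): eight of ten counted steps shift the same way, by anything from +1.6 kcal/mol to +3.8 kcal/mol, so the rule gives the direction rather than the size. This step by the rule: 51.9 kcal/mol plus 2.5 kcal/mol comes to 54.4 kcal/mol; the calculation at ωB97M-V/def2-TZVP has 53.6 kcal/mol; the difference, 0.8 kcal/mol, is inside the margin; the rule aside, 1.7 kcal/mol separates the value at M06-2X/def2-TZVP from the value at ωB97M-V/def2-TZVP.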